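In `CN(C)C(=O)[C:8]1=[CH:4][CH2:7][C:1](C)=[CH:11][CH2:10]1>>CN(C)C(=O)[c:8]1[cH:10][cH:11][c:1](C)[cH:7][cH:4]1.[H][H]`, the reacting atoms are the two ring methylene carbons, C7 and C10, and each stands next to a substituted ring carbon: C7 is bonded to C1, which bears the methyl group, and C10 is bonded to C8, which bears the dimethylamide group. As drawn, from left to right, this step is a loss of dihydrogen from a cyclohexa-1,4-diene to an arene. The reactant is a six-membered carbocycle with two ring double bonds, C11-C1 and C4-C8, and its two methylene carbons stand opposite each other across the ring. C4 and C11 each bear one hydrogen. At C7 the bond to H7 breaks, and at C10 the bond to H10 breaks; C7-H7 and H10-C10 are the two bonds lost, and the new bond H10-H7 forms dihydrogen. What is new in the other product is the arene ring: C7-C4, C1-C7, C10-C8 and C10-C11, single in the reactant, gain double-bond character, and C7 and C10 now each bear one hydrogen. Counted from the reactant at its lowest located minimum: electronic energies, gas phase, geometries from B3LYP-D3(BJ)/def2-SVP throughout. The barrier of this step: 50.2 kcal/mol at M06-2X/def2-TZVP; 49.5 kcal/mol at ωB97M-V/def2-TZVP; the move, -0.7 kcal/mol. Its class, 100 steps computed alike, has a median of -0.8 kcal/mol for that change, with eight of ten from -1.0 kcal/mol to -0.4 kcal/mol: this step lies inside that span. For a next step of this class computed alike, add the class's median to its barrier at M06-2X/def2-TZVP and allow 0.4 kcal/mol either way for the barrier at ωB97M-V/def2-TZVP: it held in eight of ten or more of these steps. If nothing is added, this step's barrier at M06-2X/def2-TZVP is 0.7 kcal/mol off the one at ωB97M-V/def2-TZVP; once the median is added the distance is 0.1 kcal/mol (the sum: 49.4 kcal/mol): within the allowance. This step does not belong to the 100 steps counted.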